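`CC[N:5]=[N+:7]=[N-:1].CC(=O)[C:3](C)=[CH2:8]`

How high is the barrier for adding each of four azides to `[CH2:8]=[C:3](C)C(C)=O`, with ethyl, methyl, vinyl or methoxymethyl on N5, and which other quantity changes from member to member along with it?

The ring in which the bonds change has five atoms at the transition state: N5, N7 and N1 of the azide, C8 and C3 of the alkene. The ethyl member shows it as drawn, `CC[N:5]=[N+:7]=[N-:1].CC(=O)[C:3](C)=[CH2:8]>>CC[N:5]1[N:7]=[N:1][C@:3](C)(C(C)=O)[CH2:8]1`. Two bonds form in every member. N5-C8 closes between the nitrogen that bears the group and the methylene end of the alkene. N1-C3 closes between the terminal nitrogen and the carbon that bears a methyl group and the carbonyl group. C8-C3 drops to a single bond, and N5-N7 drops to a single bond. What comes out is a ring of five atoms with a double bond between N7 and N1, `CCN1C[C@@](C)(C(C)=O)N=N1` for the ethyl member.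

The alkene is the same throughout, and the same atoms react. The members differ only in the group bonded directly to N5, a reacting atom: `C[N:5]=[N+:7]=[N-:1]` carries methyl, `C=C[N:5]=[N+:7]=[N-:1]` vinyl and `COC[N:5]=[N+:7]=[N-:1]` methoxymethyl, beside the ethyl of `CC[N:5]=[N+:7]=[N-:1]`. As drawn, the members fall into two groups. In ethyl, methyl and methoxymethyl the carbon on N5 carries single bonds alone; in vinyl that carbon is part of a carbon-carbon double bond. Among the three, the ethyl and methoxymethyl members carry a further atom on that carbon, a carbon in one and an oxygen in the other, and the methyl member carries hydrogens alone. The group stays on N5 in the product, and N1 carries none at either end of the reaction.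

How high does the barrier stand in each member? Unless the sentence names something else, read every energy as electronic energy at ωB97M-V/def2-TZVP on geometries from B3LYP-D3(BJ)/def2-SVP in the gas phase and every barrier as measured from the separated molecules. In rising order of the barrier in electronic energy above the separated molecules at ωB97M-V/def2-TZVP//B3LYP-D3(BJ)/def2-SVP in the gas phase: the ethyl member, 15.4 kcal/mol, and the methoxymethyl member, 16.0 kcal/mol, and the methyl member, 16.4 kcal/mol, about the same; the vinyl member, 18.6 kcal/mol. Across the series the calculation finds a range of 3.2 kcal/mol between the lowest and the highest value of the barrier in electronic energy above the separated molecules at ωB97M-V/def2-TZVP//B3LYP-D3(BJ)/def2-SVP in the gas phase in the series.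

The reaction energy comes next. In rising order of the reaction energy in electronic energy between the separate, relaxed molecules of the two sides at ωB97M-V/def2-TZVP//B3LYP-D3(BJ)/def2-SVP in the gas phase: the vinyl member, -32.2 kcal/mol; the methoxymethyl member, -31.0 kcal/mol, and the methyl member, -30.7 kcal/mol, and the ethyl member, -30.1 kcal/mol, about the same.

Then the transition state itself. The charges are IAO charges and the bond orders are of Wiberg's kind, in the IAO basis, at B3LYP-D3(BJ)/def2-SVP. As for its place on the path, the transition state is early in all four members.

How far has N5-C8, the bond at the atom with the group, come in each member? N5-C8 has made 41% of its change in bond order at the transition state of the ethyl member, and N5-C8 has made 40% of its change in bond order at the transition state of the methyl member. The other two members complete the set: N5-C8 has made 37% of its change in bond order at the transition state of the vinyl member, and N5-C8 has made 40% of its change in bond order at the transition state of the methoxymethyl member.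

How far has N1-C3, at the other end of the azide, come? N1-C3 has made 28% of its change in bond order at the transition state of the ethyl member, and N1-C3 has made 28% of its change in bond order at the transition state of the methyl member. Next to these stand the remaining two: N1-C3 has made 29% of its change in bond order at the transition state of the vinyl member, and N1-C3 has made 29% of its change in bond order at the transition state of the methoxymethyl member.

One more quantity remains, the charge on the atom that bears the group. The calculation places -0.17 e on N5 at the transition state of the ethyl member and -0.17 e on N5 at the transition state of the methyl member. For the remaining two members it places -0.15 e on N5 at the transition state of the vinyl member and -0.20 e on N5 at the transition state of the methoxymethyl member.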